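Which bonds, named by their atom labels, have to be made and broken in `C[N:5](O)[C:1](=O)O.C[CH2:8]C>>C[CH:8](C)[C:1](=O)O.C[NH:5]O`? What changes in this step is this: a carbon-carbon bond forms, a hydrogen-nitrogen bond forms, a carbon-hydrogen bond breaks and a carbon-nitrogen bond breaks; the class of this step holds steps that start from two molecules, taken from a public data set and computed anew, that share one pattern of such changes with it. Of a structure only the changing bonds, and which of them have an atom in common, decide on membership; 10 non-hydrogen atoms is the largest member's size.

C8-C1 and H8-N5 have to be made; C8-H8 and N5-C1 have to be broken. One molecule, `C[N:5](O)[C:1](=O)O`, is built around N5, a nitrogen with three substituents: a methyl group, a hydroxy group and the carbon C1. C1 is a carboxyl carbon: besides N5 it carries a doubly bonded oxygen and a hydroxy group. The other molecule, `C[CH2:8]C`, is propane. Its reacting carbon C8 is the middle carbon of the chain, a methylene carbon between two methyl groups, and H8 is one of the two hydrogens on it. The two bonds to be broken are single bonds, one in each molecule, and each of the two bonds to be made joins an atom of one molecule to an atom of the other. At the saddle point the reacting atoms C1, N5, H8 and C8 form a ring of four atoms. New in the products are C8-C1 and H8-N5: C8 now bears the carboxyl group in place of H8, which gives `C[CH:8](C)[C:1](=O)O`, and N5 bears the former H8 in place of C1, which gives `CNO`.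

The two barriers are taken from the separated molecules; one level serves throughout, B3LYP-D3(BJ)/def2-SVP in the gas phase, for geometries and harmonic frequencies too; in this class two molecules meet at the saddle point. At absolute zero the vibrations still hold energy, the zero-point energy; its change up to the saddle point corrects the electronic barrier. In electronic energy the barrier is 72.0 kcal/mol, with zero-point energy 69.7 kcal/mol: this step's correction comes to -2.3 kcal/mol. In the 130 steps counted for this class the median correction is -1.6 kcal/mol, four in five from -2.6 kcal/mol to -0.4 kcal/mol; this step's correction lies inside that range. An estimate for a further step of the class: its electronic barrier with 1.6 kcal/mol taken off, give or take 1.2 kcal/mol; at least four counted steps in five bear that out. Tried on this step: 72.0 kcal/mol with 1.6 kcal/mol taken off comes to 70.4 kcal/mol; the calculation gives 69.7 kcal/mol: 0.7 kcal/mol off, inside the margin.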